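I start with `CCOC(=O)[C:1]#[C:2][CH2:4][O:9][CH:5]=[CH2:7]` and read what sits where. C1 carries the ethyl ester group and is triply bonded to C2. C2 holds the methylene C4. C4 is bound to the ether oxygen O9. O9 is bound to C5, and C5 is doubly bonded to the terminal methylene C7. That is a vinyl ether on one side of the oxygen and a propargyl arm on the other.

Now the product, `CCOC(=O)[C:1]([CH2:7][CH:5]=[O:9])=[C:2]=[CH2:4]`. C7 is attached to C1, so C7-C1 forms. O9 is detached from C4, so O9-C4 breaks. C5-O9 rises to a double bond, and an aldehyde appears. C4-C2 rises to a double bond. C7-C5 drops to a single bond. C2-C1 drops to a double bond, and C1, C2 and C4 make an allene. The ester group stays on C1.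

I count the atoms that take part: C1, C2, C4, O9, C5, C7. At the saddle point these reacting atoms form a ring of six atoms. The saddle point and the minima on both sides were optimised at B3LYP-D3(BJ)/def2-SVP, and every other level is a single point on those structures.

What is open? How high is the barrier? How does the number differ between levels?

I fix the convention: what follows is electronic energy at B3LYP-D3(BJ)/def2-SVP in the gas phase wherever nothing else is named, with each barrier counted from the reactant at its lowest located minimum.

I take the shifts level by level, starting with the other basis set under the geometry's own name. In electronic energy in the gas phase, the change from B3LYP-D3(BJ)/def2-SVP to B3LYP-D3(BJ)/def2-TZVP//B3LYP-D3(BJ)/def2-SVP moves the barrier, counted from the reactant at its lowest located minimum, by 0.6 kcal/mol, which counts as about the same. Next name, its two basis sets in turn. In electronic energy in the gas phase, the change from B3LYP-D3(BJ)/def2-SVP to M06-2X/6-311+G(d,p)//B3LYP-D3(BJ)/def2-SVP raises the barrier, counted from the reactant at its lowest located minimum, by 4.7 kcal/mol. In electronic energy in the gas phase, the change from B3LYP-D3(BJ)/def2-SVP to M06-2X/def2-TZVP//B3LYP-D3(BJ)/def2-SVP raises the barrier, counted from the reactant at its lowest located minimum, by 6.1 kcal/mol. Two names remain. In electronic energy in the gas phase, the change from B3LYP-D3(BJ)/def2-SVP to ωB97M-V/def2-TZVP//B3LYP-D3(BJ)/def2-SVP raises the barrier, counted from the reactant at its lowest located minimum, by 4.6 kcal/mol. In electronic energy in the gas phase, the change from B3LYP-D3(BJ)/def2-SVP to ωB97X-D/6-311+G(d,p)//B3LYP-D3(BJ)/def2-SVP raises the barrier, counted from the reactant at its lowest located minimum, by 4.4 kcal/mol.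

Now the barriers themselves, in the same sequence: keeping the structures of the saddle point and of the minima on both sides as B3LYP-D3(BJ)/def2-SVP gave them, the barrier in electronic energy above the reactant at its lowest located minimum in the gas phase is 26.8 kcal/mol at B3LYP-D3(BJ)/def2-SVP, 27.3 kcal/mol at B3LYP-D3(BJ)/def2-TZVP, 31.5 kcal/mol at M06-2X/6-311+G(d,p), 32.9 kcal/mol at M06-2X/def2-TZVP, 31.4 kcal/mol at ωB97M-V/def2-TZVP and 31.1 kcal/mol at ωB97X-D/6-311+G(d,p).

The energy of the whole step gets its own look, for three of the levels. For the geometry's own level the calculation returns a reaction energy of -27.6 kcal/mol in electronic energy between the separate, relaxed molecules of the two sides at B3LYP-D3(BJ)/def2-SVP in the gas phase. Then comes a reaction energy of -26.6 kcal/mol in electronic energy between the separate, relaxed molecules of the two sides at B3LYP-D3(BJ)/def2-TZVP//B3LYP-D3(BJ)/def2-SVP in the gas phase. I close with a reaction energy of -23.7 kcal/mol in electronic energy between the separate, relaxed molecules of the two sides at M06-2X/def2-TZVP//B3LYP-D3(BJ)/def2-SVP in the gas phase.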